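`Clc1ccc([N:7]=[N+:8]=[N-:4])cc1.C[C:1](C)=[CH2:2]`

Two bonds have to be made here, N7-C1 and N4-C2, and no bond breaks outright. N7-N8 drops to a single bond. C1-C2 drops to a single bond. The link N4-N8 is drawn as a double bond on both sides of the arrow.

One reactant is an aryl azide, `Clc1ccc([N:7]=[N+:8]=[N-:4])cc1`. Its three nitrogens form an unbranched chain. N7 is bonded to the aromatic ring; N8 is the middle atom and carries the formal positive charge; N4 is the terminal atom and carries the formal negative charge. The aromatic ring is a benzene ring with two substituents: the azide chain on one carbon and a chlorine atom on the carbon para to it. N8 and N4 carry no substituent.

The other reactant is isobutene, `C[C:1](C)=[CH2:2]`, an alkene of four carbons. C1 is the substituted end of its double bond and carries two methyl groups. C2 is the methylene end and carries two hydrogens.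

The product is `C[C:1]1(C)[N:7](c2ccc(Cl)cc2)[N:8]=[N:4][CH2:2]1`, a neutral triazoline. Its ring has five atoms, three nitrogens in a row and two carbons, and runs from C1 through N7, N8, N4 and C2 back to C1. Each group stays on the atom that carried it in the reactants. The two methyl groups now sit on C1, a ring carbon with no hydrogen. The chlorinated aryl group sits on N7, the ring neighbour of C1, with its chlorine still para to the nitrogen. C2 is a ring methylene between C1 and N4. The formal charges of the azide chain are gone from the drawing, and the double bond between N8 and N4 is the one double bond in the ring.

For this reaction's class there is a card, counted over 47 reactions that we computed ourselves; as drawn, each is a 1,3-dipolar cycloaddition of an azide to an alkene, and each has a path that joins its two ends; all of them are computed here along the path that bonds the substituted carbon of the alkene to the substituted nitrogen of the azide, and pair an azide with a 1,1-disubstituted alkene. At ωB97M-V/def2-TZVP//B3LYP-D3(BJ)/def2-SVP in the gas phase, all energies are electronic; a barrier counts from the separated molecules. On the card the middle eight tenths of the barriers run from 16.1 kcal/mol to 21.1 kcal/mol, around a median of 18.1 kcal/mol. The card's test on itself: each member is left out in turn and given the median of the others; the mean absolute error is 2.1 kcal/mol, and 57% of the estimates lie within two kcal/mol. Made without this reaction, the estimate is 18.1 kcal/mol. Its calculated barrier is 19.8 kcal/mol. This barrier lies inside the span in which eight of ten of the card's barriers lie. The estimate is 1.7 kcal/mol too low; this miss is about as large as the card's mean error, 2.1 kcal/mol. At the saddle point, N7-C1: between 2.15 Å and 2.27 Å in eight of ten of the card's reactions, 2.20 Å by the card's estimate, 2.26 Å in the calculation; N4-C2: between 1.99 Å and 2.12 Å in eight of ten of the card's reactions, 2.06 Å by the card's estimate, 2.07 Å in the calculation. By how far its bonds have changed, this is an early transition state.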